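A: Start with what is drawn. The reactant is `C=COC/C=C\c1ccco1`, with labels `c1coc(/[CH:3]=[CH:6]\[CH2:4][O:2][CH:9]=[CH2:1])c1`. A furan ring sits on C3. C3 is double-bonded to C6, C6 carries the methylene carbon C4, and C4 is bonded to the ether oxygen O2. On the other side of O2 stands a vinyl group, C9 and its terminal carbon C1.

B: And the product?

A: The product is `[CH2:4]=[CH:6][C@@H:3]([CH2:1][CH:9]=[O:2])c1ccco1`. C1-C3 forms and O2-C4 breaks. C9-O2 rises to a double bond, giving an aldehyde, and C4-C6 rises to a double bond, giving a terminal vinyl group. C1-C9 drops to a single bond, and C6-C3 drops to a single bond. The furan stays on C3, which becomes a stereocentre.

B: So six atoms take part. What is the arrangement at the saddle point?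

A: The reacting atoms form a ring of six atoms, in a chair.

B: What would one say from the structures alone?

A: The forecaster reasoned that this is a pericyclic shift through one cyclic transition state, so the path should run in one stage. The forecaster argued that the furyl group would stabilise the character developing in the allyl part as the ether bond loosens. It reasoned that the ether bond could therefore stretch while the new carbon-carbon bond is still long, so O2-C4 should change before C1-C3. The forecaster judged that the transition state should be central along the path. For the barrier, the forecaster thought the conjugating group would bring it below that of the unsubstituted parent, and it assumed that the functional with its small basis would give values on the low side.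

B: Then walk the path. What are the conventions?

A: For the energies, barriers are counted from the minimum at the reactant end of the path; unless something else is named they are given in electronic energy, in the gas phase, at B3LYP-D3(BJ)/def2-SVP. For the bonds, bond orders are Wiberg bond orders in the IAO basis.

B: Where do the two sigma bonds stand at the start of the stretch?

A: Look at the distance between the two carbon termini and at the ether bond: 4% into the stretch of the path in which the bonds change, the electronic energy at B3LYP-D3(BJ)/def2-SVP in the gas phase stands at 13.7 kcal/mol above the minimum at the reactant end of the path; C1-C3 is 2.72 Å long (bond order 0.04), O2-C4 is 1.54 Å long (0.83).

B: Next I want the top. Where is it?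

A: In the calculation, the transition state lies at 41% of the stretch of the path in which the bonds change. On its position: the blind forecast that the transition state would be central holds: judged by how far the bond changes have come, the transition state is central.

B: How high is it?

A: The climb comes out as a 27.0 kcal/mol barrier in electronic energy above the minimum at the reactant end of the path at B3LYP-D3(BJ)/def2-SVP in the gas phase. Beside it stands a 32.9 kcal/mol barrier in electronic energy above the minimum at the reactant end of the path at ωB97M-V/def2-TZVP//B3LYP-D3(BJ)/def2-SVP in the gas phase. As to the height, the blind forecast of 26.0 kcal/mol for the barrier in electronic energy above the minimum at the reactant end of the path at B3LYP-D3(BJ)/def2-SVP in the gas phase was 1.0 kcal/mol too low, which counts as a hit.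

B: Do the two bonds keep pace?

A: O2-C4 is half changed at 33% of the stretch of the path in which the bonds change, and C1-C3 is half changed at 59% of that stretch. The blind forecast that O2-C4 would change before C1-C3 along the path holds: along the path C1-C3 lags behind O2-C4.

B: Is there any pause on the way?

A: Regarding the shape of the profile, the forecast that the path would run in one stage holds: the path has a single stage.

B: Then the product end. What do the same two bonds look like there?

A: Look again at the carbon-carbon contact and at the oxygen-carbon separation: 99% into the stretch of the path in which the bonds change, the electronic energy at B3LYP-D3(BJ)/def2-SVP in the gas phase stands at 0.5 kcal/mol above the minimum at the reactant end of the path; C1-C3 is 1.66 Å long (bond order 0.89), O2-C4 is 2.51 Å long (0.03).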